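Before any bond is drawn, one thing has to be known: how do the frontier orbitals of the two molecules line up? Take the molecules by name: partner A is `[CH2-:7][N+:8]#[C:3]c1ccc(C#N)cc1`, which bears C3, C7 and N8, and partner B is `COC(=O)[C:2]#[N:9]`, which bears C2 and N9. The occupied levels come out as the HOMO of partner A at -5.9 eV at B3LYP-D3(BJ)/def2-SVP and the HOMO of partner B at -8.9 eV at B3LYP-D3(BJ)/def2-SVP. The empty levels are the LUMO of partner A at -2.3 eV at B3LYP-D3(BJ)/def2-SVP and the LUMO of partner B at -2.1 eV at B3LYP-D3(BJ)/def2-SVP. Which occupied level sits closer to the empty level across the way? In the calculation, the gap from the HOMO of partner B to the LUMO of partner A at B3LYP-D3(BJ)/def2-SVP, 6.6 eV, is larger than the gap from the HOMO of partner A to the LUMO of partner B at B3LYP-D3(BJ)/def2-SVP, 3.8 eV.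

That settles nothing until the atoms are in view, and the drawn change is `N#Cc1ccc([C:3]#[N+:8][CH2-:7])cc1.COC(=O)[C:2]#[N:9]>>COC(=O)[C:2]1=[N:9][CH2:7][N:8]=[C:3]1c1ccc(C#N)cc1`. As drawn, from left to right, this step is a 1,3-dipolar cycloaddition of a nitrile ylide to a cyano group. Partner A has the chain C3, N8, C7: C3 carries a benzene ring with a further cyano group, N8 bears a formal positive charge, and C7 is a methylene end with a formal negative charge. In partner B, C2 carries the ester group and is triply bonded to N9. Two bonds form, C3-C2 and C7-N9. The product holds a five-membered ring. No bond is drawn as breaking.

What must be asked of the saddle point? How long are the new contacts, and which of them has come further? The optimised structure has lengths of 2.25 Å for C3-C2 and 2.35 Å for C7-N9 at the transition state. The yardstick is C3-C2 at 1.50 Å at the product end of the path and C7-N9 at 1.45 Å. Lengths alone leave the progress of each bond open, and bond orders are needed next. For what follows, charges are IAO charges and bond orders are Wiberg bond orders in the IAO basis, at B3LYP-D3(BJ)/def2-SVP. The saddle point carries a C3-C2 bond order of 0.25 at the transition state and a C7-N9 bond order of 0.23. The bonds already present show a C2-N9 bond order of 2.59 and a C7-N8 bond order of 1.52. Put as progress, C3-C2 stands at 23% of its change in bond order, and C7-N9 stands at 21% of its change in bond order. At the transition state, C3-C2 and C7-N9 are about equally far along. The calculation adds a synchronicity of 0.97 at the transition state. Where on the path does this point lie? This is an early transition state, and the path has a single stage.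

Which partner gives electrons on the way there? Partner A has given up 0.21 e of charge at the transition state, and partner B has taken up 0.21 e of charge at the transition state.

Now the height of the climb, with its terms stated plainly: unless something else is named, an energy here is an electronic energy at ωB97X-D/def2-SVP on geometries from B3LYP-D3(BJ)/def2-SVP in the gas phase and a barrier is counted from the separated molecules. The calculation gives a barrier of 0.0 kcal/mol at ωB97X-D/def2-SVP//B3LYP-D3(BJ)/def2-SVP in the gas phase, in electronic energy, above the separated molecules. A second count has a barrier of 8.1 kcal/mol at ωB97X-D/def2-SVP//B3LYP-D3(BJ)/def2-SVP in the gas phase, in electronic energy, above the complex of the two partners. The depth of the complex is no sharp number here: in a double-zeta basis close partners borrow each other's basis functions, and that lowers both the complex and the transition state by a few kcal/mol against the separated molecules. And where does the step end? It closes with a -74.0 kcal/mol reaction energy at ωB97X-D/def2-SVP//B3LYP-D3(BJ)/def2-SVP in the gas phase, in electronic energy, between the separate, relaxed molecules of the two sides.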